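Student: In `CS[C:4]1=[C:3](C)[C@@H:1]2[C:10](=O)[O:11][C@H:6]1[C:8](C(F)(F)F)=[CH:7]2>>O=[C:10]=[O:11].CS[c:4]1[cH:6][c:8](C(F)(F)F)[cH:7][cH:1][c:3]1C`, which bonds have to be made and broken, and how far along its path does the saddle point of this step lie?

Tutor: Start with the bonds. Two bonds break, C1-C10 and C6-O11. No pair of atoms that stands apart in the reactant ends up joined, so the step makes no link between new partners. What gets made is extra bonding between atoms that are already neighbours.

Now read the reactant. C1, C3, C4, C6, C8 and C7 make a six-membered carbon ring. C1 and C6 are its bridgeheads, and they are spanned by a two-atom bridge of C10 and O11. C10 carries the carbonyl oxygen, and O11 joins C10 to C6. The ring has two double bonds, C3-C4 and C7-C8.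

The step drawn here, read from left to right, is a retro-Diels-Alder loss of carbon dioxide from the bicyclic adduct of a 2-pyrone and an alkyne.

Next, look at what stands on and beside the atoms that lose a bond. C1 and C6 each carry one hydrogen. The ring neighbours of C1 are C3 and C7, and those of C6 are C4 and C8. C3 bears a methyl group, C4 a methylthio group, C8 a trifluoromethyl group and C7 a hydrogen. So C6, the carbon that holds O11, sits between the carbon with the methylthio group and the carbon with the trifluoromethyl group. C1, the carbon that holds C10, sits between the carbon with the methyl group and a carbon with a hydrogen.

Now follow the atoms to the products. One molecule goes in and two come out. With C1-C10 and C6-O11 gone, C10 and O11 leave with the carbonyl oxygen as carbon dioxide, and O11-C10 rises to a double bond. The six ring carbons stay joined in their ring, which is now a benzene ring. C1-C3, C1-C7, C6-C4 and C8-C6, drawn single in the reactant, gain double-bond character. C3-C4 and C7-C8 stand in the benzene ring as well. Every group stays on its carbon: the methyl group on C3, the methylthio group on C4, the trifluoromethyl group on C8, and hydrogens on C1, C6 and C7.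

A bond's progress is the share made of its change in Wiberg bond order from end to end of the path; the energies, electronic, in the gas phase, at B3LYP-D3(BJ)/def2-SVP, count from the minimum at the reactant end of the path. 16.5 kcal/mol is the barrier, -51.7 kcal/mol the reaction energy. At the saddle point C1-C10 measures 1.76 Å (bond order 0.63) and C6-O11 measures 1.93 Å (bond order 0.44). On the mean the two breaking bonds have come 41% of their way at the saddle point; the 372 steps of its class computed alike show a median of 39%, eight of ten between 36% and 41%: this step lies at the upper edge of that span, within a point of its end. These steps split at their median reaction energy, -53.4 kcal/mol: the more downhill half has its saddle points at a median of 39%, the other half at 39%: within a point of each other: in this class the two halves do not part; this step is of the less downhill half. Three classes, computed alike and ordered by their median reaction energies, each with that median and, behind it, the median of how far the bonds have come at its saddle points: this step's class, 372 steps: -53.4 kcal/mol, 39%; a [2+2] cycloaddition of two ketenes to a cyclobutane-1,3-dione, 37 steps: -27.5 kcal/mol, 39%; an azide-tetrazole ring closure, 421 steps: +1.0 kcal/mol, 36%. Of every 100 steps of this step's class 0 have the bond in C1-C10's place further along at the saddle point, 83 the one in C6-O11's place, and in 17 the two are level or no call can be made; in this step C6-O11 is the further along. Eight of ten or more of the steps of this step's class keep within 3 points of its median; allow for as much on a next step of the class. At the more reliable ωB97M-V/def2-TZVP the median reaction energy for the azide-tetrazole ring closure would be about -5 kcal/mol in place of +1.0 kcal/mol, so over half of the steps counted for it are downhill, not uphill.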